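A: Start with the drawn reactant, `C/[N:5]=[N:2]/[O:6][CH:4](C)C`. N5 bears a methyl group and is doubly bonded to N2. N2 is singly bonded to O6, and O6 is bonded to C4, the central carbon of an isopropyl group with two methyl groups and one hydrogen.

B: And the product?

A: `C/[N:5]=[N+:2](/[O-:6])[CH:4](C)C`. C4 now sits on N2, which is drawn with a positive formal charge, and O6 is drawn with a negative one, bonded to N2 alone. The isopropyl group has moved from oxygen to the neighbouring nitrogen. C4-N2 forms and C4-O6 breaks.

B: Which atoms make up the ring at the saddle point?

A: C4, O6 and N2 form a three-membered ring of reacting atoms there. N5 lies outside that ring, attached to N2.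

B: Then the open questions. How high is the barrier for this shift of the isopropyl group? And how does the number differ when other levels are applied to the same optimised structures?

A: The convention comes before any energy: the level is B3LYP-D3(BJ)/def2-SVP in the gas phase and the energies are given in electronic energy, unless something else is named; a barrier is counted from the minimum at the reactant end of the path.

B: The saddle point and both minima were optimised there, and every other level is a single point on those structures?

A: Yes. I take the shifts before the barriers, starting with the level that keeps the basis set of the optimisation. For that one, set against B3LYP-D3(BJ)/def2-SVP, B3LYP/def2-SVP//B3LYP-D3(BJ)/def2-SVP raises the barrier, counted from the minimum at the reactant end of the path, by 1.4 kcal/mol, both in electronic energy in the gas phase.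

B: Next the two levels with the other basis set. What does the calculation find for them?

A: For one of them, set against B3LYP-D3(BJ)/def2-SVP, M06-2X/def2-TZVP//B3LYP-D3(BJ)/def2-SVP raises the barrier, counted from the minimum at the reactant end of the path, by 6.4 kcal/mol, both in electronic energy in the gas phase.

B: And for the other?

A: There, set against B3LYP-D3(BJ)/def2-SVP, ωB97M-V/def2-TZVP//B3LYP-D3(BJ)/def2-SVP raises the barrier, counted from the minimum at the reactant end of the path, by 3.4 kcal/mol, both in electronic energy in the gas phase.

B: Now the barriers themselves, in the same order of levels. What does the isopropyl shift cost at each?

A: As for the computed values, on the geometries optimised at B3LYP-D3(BJ)/def2-SVP, the saddle point's and those of the minima on both sides, the barrier in electronic energy above the minimum at the reactant end of the path in the gas phase comes to 66.1 kcal/mol at B3LYP-D3(BJ)/def2-SVP, 67.5 kcal/mol at B3LYP/def2-SVP, 72.5 kcal/mol at M06-2X/def2-TZVP and 69.5 kcal/mol at ωB97M-V/def2-TZVP.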